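In `C[C:6]1=[CH:2][C:8]1(C)[C:7](C)(N)[NH2:1]>>[H]/[N:1]=[C:7](/C)N.C[C:6]1=[C:8](C)[CH2:2]1` a methyl group sits on each of C6, C8 and C7, C2 bears one hydrogen, and N1 bears H1 and one further hydrogen. An amino group stands on C7 beside N1. What changes in this step is this: a carbon-hydrogen bond forms, a carbon-carbon bond breaks, a hydrogen-nitrogen bond breaks, a carbon-carbon single bond becomes a double bond, a carbon-nitrogen single bond becomes a double bond and a carbon-carbon double bond becomes a single bond; the class of this step holds steps that start from one molecule, taken from two public data sets and computed anew, that share one pattern of such changes with it. The class takes in which changing bonds share an atom and leaves out all else in a structure; in size the members go up to 10 non-hydrogen atoms.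

What is the starting molecule? The reactant `C[C:6]1=[CH:2][C:8]1(C)[C:7](C)(N)[NH2:1]` is a cyclopropene, a three-membered carbon ring of C2, C6 and C8 with its double bond between C2 and C6. C8 is the saturated ring atom, and the C8-C7 bond ties the diamino-substituted carbon C7 to the ring.

Which bonds change, and between which atoms? H1 passes from nitrogen to carbon: N1-H1 breaks and C2-H1 forms. C8-C7 breaks, and the side chain parts from the ring. C7-N1 rises to a double bond, C6-C8 rises to a double bond, and C2-C6 drops to a single bond.

What comes out of the step? Two molecules do. `[H]/[N:1]=[C:7](/C)N` is an amidine, and N1 in it bears one hydrogen. `C[C:6]1=[C:8](C)[CH2:2]1` is again a cyclopropene, now with C2 as its methylene carbon and with a methyl group on each end of the new ring double bond.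

The geometries come from B3LYP-D3(BJ)/def2-SVP; the barriers, electronic energies in the gas phase, count from the minimum at the reactant end of the path. Between M06-2X/def2-TZVP and ωB97M-V/def2-TZVP this step's barrier moves by +0.2 kcal/mol: from 53.4 kcal/mol to 53.6 kcal/mol. That move has a median of +1.4 kcal/mol in its class (62 steps computed alike) and runs from -0.2 kcal/mol to +2.1 kcal/mol in eight of ten: this step lies inside that span. Here the allowance outweighs the class's median move, +1.4 kcal/mol; for a next step of this class computed alike, add the class's median to its barrier at M06-2X/def2-TZVP and allow 1.6 kcal/mol either way for the barrier at ωB97M-V/def2-TZVP: in the class itself that held for eight of ten or more of the steps. With nothing added this step's barriers at M06-2X/def2-TZVP and at ωB97M-V/def2-TZVP lie 0.2 kcal/mol apart; with the median added the sum reads 54.8 kcal/mol and misses by 1.2 kcal/mol: within the allowance; here the barrier at M06-2X/def2-TZVP taken as it is lies nearer than the sum. This step is itself among the 62 steps counted.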